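`CC(C)(C(=O)C(F)(F)F)[C:5]#[CH:7].C[S:1][OH:9]`

What does exchanging the 3-chlorophenyl group for a trifluoroacetyl group do to the step in which the partner `CSO` adds across a terminal triple bond?

Both reactions keep the partner, the triple bond C7-C5 and the two methyl groups on the quaternary carbon attached to C5. The trifluoroacetyl member starts from `C#CC(C)(C)C(=O)C(F)(F)F` and the 3-chlorophenyl member from `C#CC(C)(C)c1cccc(Cl)c1`. As drawn with labels, the first reaction is `CC(C)(C(=O)C(F)(F)F)[C:5]#[CH:7].C[S:1][OH:9]>>CC(C)(C(=O)C(F)(F)F)[C:5](=[CH2:7])[S@:1](C)=[O:9]` and the second is `CC(C)(c1cccc(Cl)c1)[C:5]#[CH:7].C[S:1][OH:9]>>CC(C)(c1cccc(Cl)c1)[C:5](=[CH2:7])[S@@:1](C)=[O:9]`. In each, sulfur S1 bonds to C5, and H9 passes from O9 to the terminal carbon C7: C5-S1 forms, C7-H9 forms and O9-H9 breaks, all in the same step, and the triple bond C7-C5 becomes a double bond, as does the single bond S1-O9.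

The varied group sits on the quaternary carbon. The atom it attaches there is the carbonyl carbon of the trifluoroacetyl group in one member and a ring carbon of the 3-chlorophenyl group in the other. No atom of either group takes part in a bond that forms or breaks, and the group stands one carbon away from the reacting atom C5. What does this exchange do to the barrier? What does it do to the transition state, and to the point where the step ends?

Read every energy as electronic energy at ωB97M-V/def2-TZVP on geometries from B3LYP-D3(BJ)/def2-SVP in the gas phase unless the sentence names something else, and every barrier as measured from the separated molecules. On the barrier, from the 3-chlorophenyl member to the trifluoroacetyl member the barrier in electronic energy above the separated molecules at ωB97M-V/def2-TZVP//B3LYP-D3(BJ)/def2-SVP in the gas phase goes up by 1.2 kcal/mol, from 9.5 kcal/mol to 10.7 kcal/mol.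

Now the transition states. Progress is read from bond orders, and the bond orders are of Wiberg's kind, in the IAO basis, at B3LYP-D3(BJ)/def2-SVP. C5 is the reacting atom one carbon away from the group, so the bond to ask about next is C5-S1. How long is it, and what share of its change in bond order has it made? Then come C7-H9 and O9-H9, the two bonds at the moving hydrogen, with the same two questions. Setting the optimised structures side by side, the two members are about the same in the C7-H9 distance, the C5-S1 distance, the O9-H9 distance, the share of its change in bond order that C7-H9 has made, the share of its change in bond order that C5-S1 has made and the share of its change in bond order that O9-H9 has made, all at the transition state.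

Within each member, how do the two bonds at H9 compare? Here at the transition state of the 3-chlorophenyl member, O9-H9 and C7-H9 are about equally far along, and at the transition state of the trifluoroacetyl member, O9-H9 and C7-H9 are about equally far along.

The step ends at the products, and the reaction energy in electronic energy between the separate, relaxed molecules of the two sides at ωB97M-V/def2-TZVP//B3LYP-D3(BJ)/def2-SVP in the gas phase for the 3-chlorophenyl member, -30.9 kcal/mol, and that for the trifluoroacetyl member, -31.8 kcal/mol, are about the same.

A last look goes to the barriers at the level of the geometries, where the barrier in electronic energy above the separated molecules at B3LYP-D3(BJ)/def2-SVP in the gas phase for the 3-chlorophenyl member, 3.2 kcal/mol, and that for the trifluoroacetyl member, 3.6 kcal/mol, are about the same.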